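`CCc1cc[c:9]([O:7][C:3](SC)=[S:4])cc1`

We have two bonds to settle on the board: C9-S4 has to be made and C9-O7 has to be broken, and here is the step as drawn: `CCc1cc[c:9]([O:7][C:3](SC)=[S:4])cc1>>CCc1cc[c:9]([S:4][C:3](SC)=[O:7])cc1`.

Let us read the left side slowly. The six-membered ring is a benzene ring that carries an ethyl group. C9 is the ring carbon opposite that ethyl group. C9 holds O7, O7 is joined to C3, and C3 is double-bonded to S4. Counting along the chain from C9, we meet O7, then C3, then S4. C3 also carries a methylthio group, and that second sulfur stays on C3 on both sides of the arrow, so we can leave it alone.

Now the right side. The ring and its ethyl group are drawn as they were. C9 holds S4, S4 is joined to C3, and C3 is double-bonded to O7. O7 and S4 are each bonded to C3 on both sides, and inside the chain, O7-C3 rises to a double bond and C3-S4 drops to a single bond.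

The step drawn here, read from left to right, is a 1,3 shift of an aryl group from oxygen to sulfur in O-aryl thiono compounds.

The drawing ends there, and the remaining matters go to the calculation. We need two conventions on the board for those. From here on, energies are given in electronic energy at B3LYP-D3(BJ)/def2-SVP in the gas phase and a barrier is counted from the minimum at the reactant end of the path, unless something else is named. Also, by bond order is meant the Wiberg bond order in the IAO basis.

We walk the path from the reactant end and keep our eyes on the carbon C9 and its two partners, O7 and S4. Where does the transition state lie? The transition state comes at 47% of the stretch of the path in which the bonds change. What do C9-S4 and C9-O7 look like at that spot? At 47% of the stretch of the path in which the bonds change, the electronic energy at B3LYP-D3(BJ)/def2-SVP in the gas phase is 41.0 kcal/mol above the minimum at the reactant end of the path, with C9-S4 at 2.33 Å (bond order 0.51), C9-O7 at 1.88 Å (0.41).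

How high is the barrier we have to pay for that structure? The climb comes out as a 41.0 kcal/mol barrier at B3LYP-D3(BJ)/def2-SVP in the gas phase, in electronic energy, above the minimum at the reactant end of the path. Beside it stands a 42.6 kcal/mol barrier at ωB97M-V/def2-TZVP//B3LYP-D3(BJ)/def2-SVP in the gas phase, in electronic energy, above the minimum at the reactant end of the path.

How far have the forming and the breaking bond changed at the transition state? The two forming and breaking bonds have made 53% of their change in bond order at the transition state, on average: by that measure (under 40% early, over 60% late) it is central; where it lies on the way, in per cent of the stretch, is another measure. Along the path the bonds change in one stage.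

We go on past the saddle point and write C9, S4 and O7 on the board once more. Where do these atoms stand at the close of the stretch in which the bonds change? At 100% of the stretch of the path in which the bonds change, the electronic energy at B3LYP-D3(BJ)/def2-SVP in the gas phase is 11.5 kcal/mol above the minimum at the reactant end of the path, with C9-S4 at 1.98 Å (bond order 0.94), C9-O7 at 2.31 Å (0.03). The point at 100% of that stretch is not the path's end: its energy stands 24.9 kcal/mol above the minimum at the product end of the path. The whole step comes out at a -13.4 kcal/mol reaction energy at B3LYP-D3(BJ)/def2-SVP in the gas phase, in electronic energy, between the minima at the two ends of the path.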